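`C=C[N:4]=[N+:8]=[N-:7].C[C:6]#[C:9]c1cccnc1`

A vinyl group sits on N4, the end of a chain of three nitrogens. N8 stands in the middle of that chain with a formal positive charge, and N7 at the far end carries a formal negative charge and no group. In the other molecule, C6 bears a methyl group and C9 bears a pyridine ring. The step as drawn is `C=C[N:4]=[N+:8]=[N-:7].C[C:6]#[C:9]c1cccnc1>>C=C[n:4]1[n:8][n:7][c:9](-c2cccnc2)[c:6]1C`.

As drawn, from left to right, this step is a 1,3-dipolar cycloaddition of an azide to an alkyne.

Partner A is `C=C[N:4]=[N+:8]=[N-:7]`, which bears N4, N7 and N8, and partner B is `C[C:6]#[C:9]c1cccnc1`, which bears C6 and C9.

Which bonds are new? Two bonds form, N4-C6 and N7-C9. Read round the product ring, the five atoms run N4, N8, N7, C9, C6.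

What might one foresee from these structures alone? One would expect a sluggish step, since a methyl group on one alkyne carbon and a pyridine ring on the other should offer little electronic push in either direction. The forecaster reasoned that bending both partners would have to be paid for before the new bonds could give much back. The two new bonds were expected to differ. The forecaster argued that N4, the substituted nitrogen, should be the less reactive end of the chain, and, mistakenly, that N7 should carry the bulk of the negative charge; in an azide the substituted nitrogen is the more negative, nucleophilic end. It also reasoned, probably wrongly, that C9 should accept the approach of N7 well, because the pyridine ring would delocalise the partial bond; such a ring usually favours attack at the far alkyne carbon, here C6. On the forecaster's reasoning, N7-C9 should be shorter and further along than N4-C6 at the transition state.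

How close have the atoms come at the saddle point? The optimised structure has N4-C6 at 2.23 Å and N7-C9 at 2.18 Å at the transition state. On the contact at the vinyl end, the forecast of 2.31 Å for N4-C6 is 0.08 Å longer than the calculated value and counts as a hit. The forecast of 2.20 Å for N7-C9 is 0.02 Å longer than the calculated value and counts as a hit. In the product the same pairs reach an N4-C6 distance of 1.37 Å at the product end of the path and an N7-C9 distance of 1.37 Å.

How far has each bond come? Charges are IAO charges and bond orders are Wiberg bond orders in the IAO basis, at B3LYP-D3(BJ)/def2-SVP. The bond order of N4-C6 at the transition state, 0.24, and that of N7-C9, 0.29, are about the same. N4-C6 has covered 20% of the way to its product bond order at the transition state, and N7-C9 has covered 23% of the way to its product bond order. Across both bonds the calculation assigns a synchronicity of 0.94 at the transition state. The blind forecast that N7-C9 would be further along than N4-C6 at the transition state does not hold: N7-C9 and N4-C6 are about equally far along at the transition state. This is an early transition state, and the path runs in one stage.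

Which partner gives electrons? Partner B has given up 0.05 e of charge at the transition state, and partner A has taken up 0.05 e of charge at the transition state. On the orbital side, the gap from the HOMO of partner A to the LUMO of partner B at B3LYP-D3(BJ)/def2-SVP, 5.4 eV, and the gap from the HOMO of partner B to the LUMO of partner A at B3LYP-D3(BJ)/def2-SVP, 5.4 eV, are about the same.

What does it cost to bend each partner into shape? Energies now enter, and what follows is electronic energy at ωB97M-V/def2-TZVP on geometries from B3LYP-D3(BJ)/def2-SVP in the gas phase wherever nothing else is named, with each barrier counted from the complex of the two partners. The electronic distortion energy of partner A at B3LYP-D3(BJ)/def2-SVP in the gas phase, 18.3 kcal/mol, is larger than that of partner B, 10.8 kcal/mol. Against that cost stands an electronic interaction energy of -13.5 kcal/mol between the two distorted partners at the transition state at B3LYP-D3(BJ)/def2-SVP in the gas phase.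

How high is the barrier? The calculation gives a 26.7 kcal/mol barrier in electronic energy above the complex of the two partners at ωB97M-V/def2-TZVP//B3LYP-D3(BJ)/def2-SVP in the gas phase. The blind forecast of 27.0 kcal/mol for the barrier in electronic energy above the complex of the two partners at ωB97M-V/def2-TZVP//B3LYP-D3(BJ)/def2-SVP in the gas phase lies 0.3 kcal/mol over the calculated value and counts as a hit.

Where does the step end? The path closes with a reaction energy in electronic energy between the minima at the two ends of the path at ωB97M-V/def2-TZVP//B3LYP-D3(BJ)/def2-SVP in the gas phase that comes to -65.9 kcal/mol.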